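`O=[S:3]1(=O)[CH2:5][C:4](Cl)=[CH:6][C@H:2]1c1ccccc1>>O=[S:3]=O.Cl[C:4](=[CH2:5])/[CH:6]=[CH:2]\c1ccccc1`

`O=[S:3]1(=O)[CH2:5][C:4](F)=[CH:6][C@H:2]1c1ccccc1>>O=[S:3]=O.F[C:4](=[CH2:5])/[CH:6]=[CH:2]\c1ccccc1`

The pair shown is made of two reactions of a single class: from left to right as drawn, a cheletropic loss of sulfur dioxide from a 3-sulfolene to a diene each time.

The chloro member and the fluoro member are built alike on both sides. On the left-hand side of each stands one molecule, a five-membered ring of S3, C2, C6, C4 and C5, in which S3 carries two oxygen atoms, C2 carries a phenyl group, and C4 and C6 share the double bond. On the right-hand side stand two molecules: sulfur dioxide, which holds S3, and an open chain running C5, C4, C6, C2, with the phenyl group at its C2 end. Two bonds are gone on that side, C5-S3 and C2-S3. C5-C4 rises to a double bond, C6-C2 rises to a double bond, and C4-C6 drops to a single bond. The one group that is changed is the halogen on C4: chlorine in the chloro member, fluorine in the fluoro member. On both sides it sits on C4, an atom whose bonds to C5 and C6 change. On the left-hand side C4 holds no bond to S3, and C5 lies between them. On the right-hand side C4 is an inner carbon of the chain, next to the methylene end C5.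

Lower means more negative or less positive, and a lower member is named only where the two differ by more than 1.0 kcal/mol; either member's reaction energy is a difference between the separate, relaxed molecules of the two sides: right-hand side less left-hand side; only the level changes; the reaction energies stay electronic and in the gas phase; reactants and products keep the structures optimised at B3LYP-D3(BJ)/def2-SVP, at whichever level their energy is computed.

The chloro member has a reaction energy of 1.5 kcal/mol at B3LYP/def2-SVP, the fluoro member one of -3.3 kcal/mol; the fluoro member's reaction energy is the lower of the two, by 4.8 kcal/mol.

At B3LYP-D3(BJ)/def2-SVP the chloro member shows a reaction energy of 9.2 kcal/mol, the fluoro member one of 5.5 kcal/mol: the fluoro member is lower in reaction energy by 3.7 kcal/mol.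

On paper, the fluoro member's reaction forwards and the chloro member's backwards add up to an exchange, whose energy is the fluoro member's reaction energy less the chloro member's.

Between B3LYP/def2-SVP and B3LYP-D3(BJ)/def2-SVP the shifts in reaction energy are +7.7 kcal/mol for the chloro member, +8.8 kcal/mol for the fluoro member; that takes the difference from -4.8 kcal/mol to -3.7 kcal/mol: a change of 1.1 kcal/mol.

Within the class (397 counted pairs from 293 reactions), 0.3 kcal/mol is the median size of a difference's change, 7.8 kcal/mol that of a reaction energy's shift; in eight pairs out of ten the change is 0.9 kcal/mol or less; of 300 pairs with a lower member at B3LYP/def2-SVP, that member is still the lower at B3LYP-D3(BJ)/def2-SVP in 284, the other one in none, and the call is too close in 16; this pair is part of that count.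

If the pair is a new one of this class, no correction is applied: the difference at B3LYP/def2-SVP is taken over at B3LYP-D3(BJ)/def2-SVP, and eight times out of ten that misses by 0.9 kcal/mol or less; in 284 of the 300 ranked pairs the lower member stays the same; for a single reaction energy the median shift is 7.8 kcal/mol, two times the difference's 0.3 kcal/mol or more; the accuracy of either level is not what these counts test.

This pair's own difference changes by 1.1 kcal/mol between the two settings, outside the rule's 0.9 kcal/mol; at B3LYP/def2-SVP as at B3LYP-D3(BJ)/def2-SVP, the lower reaction energy belongs to the fluoro member.

How often such an estimate holds was counted on some computed cases of the class; for further cases it may hold less often.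

On the same geometries the more reliable ωB97M-V/def2-TZVP gives reaction energies of +17.3 kcal/mol for the chloro member and +15.9 kcal/mol for the fluoro member.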